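Which bonds have to be made and broken, by their atom labels, in `C[C:4]1=[CH:8][C:2](=O)[C@:7]1(C)OC(F)(F)F>>C/[C:4]([CH:8]=[C:2]=O)=[C:7](\C)OC(F)(F)F`? The step drawn here, read from left to right, is an electrocyclic ring opening of a cyclobutenone to a vinylketene.

What does the reactant hold? Its ring has four members: C2, C7, C4 and C8. C2 is the carbonyl carbon, and a double bond joins C8 to C4 as drawn. C8 carries one hydrogen and C4 a methyl group. C7 carries a methyl group and a trifluoromethoxy group, and it is a stereocentre as drawn.

Which bond is lost? C2-C7 breaks. It is the one bond that breaks, and no new bond forms between atoms that were apart.

What becomes of the other bonds along the chain? C8-C4 drops to a single bond. C2-C8 rises to a double bond. C4-C7 rises to a double bond.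

What does the product look like? C2 stands between its oxygen and C8, doubly bonded to each, as the ketene carbon. As drawn, the two methyl groups lie cis across C4-C7, and the trifluoromethoxy group on C7 lies cis to C8.

All barriers rest on electronic energies from B3LYP-D3(BJ)/def2-SVP; nothing was optimised in a solvent model: the gas-phase geometries are kept, and the energy in such a model is computed on them as they are; every barrier is taken from the reactant at its lowest located minimum. For this step a barrier of 32.3 kcal/mol in the gas phase stands beside one of 33.0 kcal/mol in a conductor-like polarizable continuum model of toluene: a change of +0.7 kcal/mol. Taking the 919 counted steps of the class together, the median shift of the barrier is +0.8 kcal/mol; eight of ten lie between +0.3 kcal/mol and +1.1 kcal/mol; this step, itself counted, lies within that span. Turning to a further step of this class, the barrier in the gas phase plus 0.8 kcal/mol serves as the estimate of the one in the conductor-like model of toluene, the margin being 0.5 kcal/mol, the farthest that the span runs from its median; the margin speaks of the shift alone and leaves open whether the continuum model is right; more than half of the median shift is margin here (0.5 kcal/mol of 0.8 kcal/mol): the direction carries to a further step, the size much less so. With this step's own numbers the rule reads 32.3 kcal/mol plus 0.8 kcal/mol, or 33.1 kcal/mol; the calculation in the conductor-like model of toluene gives 33.0 kcal/mol, so that 0.1 kcal/mol lies between the two, inside the margin; without the 0.8 kcal/mol of the rule the gap is 0.7 kcal/mol.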